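Which bonds have to be made and broken when `[OH+]=C([C:4](F)=[CH2:2])/[CH:6]=[CH:9]/c1ccccc1>>OC1=[CH:6][C@@H:9](c2ccccc2)[CH2:2][C+:4]1F` is read from left to right, and what sits at the reacting atoms?

The step drawn here, read from left to right, is a Nazarov cyclisation.

One bond has to be made: C2-C9 forms. No bond breaks outright. C2-C4 drops to a single bond, and C6-C9 drops to a single bond. To see where these atoms lie, start with the reactant, `[CH2:2]=[C:4](F)C(=[OH+])/[CH:6]=[CH:9]/c1ccccc1`. It is a protonated ketone, and its positive charge is drawn on the oxygen, which also bears one hydrogen. The carbonyl carbon carries two vinyl arms. In the first arm, C4 is bonded to the carbonyl carbon and bears a fluorine atom, and C2 is a methylene end with two hydrogens. In the second arm, C6 is bonded to the carbonyl carbon, and C9 bears a phenyl group. C6 and C9 each bear one hydrogen, and the phenyl group and the carbonyl carbon are drawn trans across their double bond. Read along the skeleton, C2, C4, the carbonyl carbon, C6 and C9 form a chain of five carbons, with C2 and C9 at its two ends.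

The product, `OC1=[CH:6][C@@H:9](c2ccccc2)[CH2:2][C+:4]1F`, has a new five-membered carbocycle, closed by C2-C9. C2 is a ring methylene, and C9 is a stereocentre bearing one hydrogen and the phenyl group. The positive charge is drawn on C4, which bears the fluorine atom. The carbon-oxygen bond is drawn single, so the former carbonyl carbon bears a hydroxyl group, and it has a double bond to C6.

B3LYP-D3(BJ)/def2-SVP, gas phase, for energies, geometries and harmonic frequencies alike; in this class one molecule passes through the saddle point, and both barriers count from the reactant at its lowest located minimum.

Added here is the change in zero-point energy, the energy that a molecule's vibrations keep even at absolute zero.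

The barrier goes from 26.3 kcal/mol in electronic energy to 25.5 kcal/mol with zero-point energy: by -0.8 kcal/mol.

In the 133 reactions counted for this class the median correction is -0.8 kcal/mol, four in five from -1.0 kcal/mol to -0.5 kcal/mol.

What to try on a further reaction of the class: take off 0.8 kcal/mol, allow a margin of 0.3 kcal/mol; at least four cases in five stayed inside that.

For this reaction the median correction gives 25.5 kcal/mol, the computed barrier 25.5 kcal/mol: a gap of 0.0 kcal/mol, inside the margin.

How often such an estimate holds was counted on some computed cases of the class; for further cases it may hold less often.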